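`N[C:2](O)=[O:4].C=[CH2:3]`

Start with the ring, class: at the saddle point the reacting atoms C2, C3, H3 and O4 form a ring of four atoms. Who brings what? The first molecule, `N[C:2](=[O:4])O`, brings the carbonyl carbon C2 and its oxygen O4. The second molecule, `C=[CH2:3]`, brings the carbon C3 and the hydrogen H3 that it carries. Write the whole step out and you have `N[C:2](O)=[O:4].C=[CH2:3]>>C=[CH:3][C:2](N)(O)[OH:4]`.

Now read the changes off the drawing. C2-C3 forms. O4-H3 forms. C3-H3 breaks. C2-O4 drops to a single bond. The product `C=[CH:3][C:2](N)(O)[OH:4]` keeps the vinyl group, now attached to C2, and C2 also holds the amino group and two hydroxyl groups.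

How were the structures found? You optimise the saddle point and the minima on both sides at B3LYP-D3(BJ)/def2-SVP; each of the other levels is then a single point on those structures.

So what is open? How high is the barrier at the level of the geometries? What do the two other levels make of it? What is the part of the dispersion term?

A convention before any number: energies are given in electronic energy at B3LYP-D3(BJ)/def2-SVP in the gas phase, unless something else is named, and a barrier is counted from the separated molecules.

Now to the barriers. The calculation finds that, keeping the structures of the saddle point and of the minima on both sides as B3LYP-D3(BJ)/def2-SVP gave them, the barrier in electronic energy above the separated molecules in the gas phase is 73.5 kcal/mol at B3LYP-D3(BJ)/def2-SVP, 77.6 kcal/mol at B3LYP/def2-SVP and 77.7 kcal/mol at M06-2X/def2-TZVP.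

You asked about the dispersion term, and here it is as a quantity of its own: at B3LYP-D3(BJ)/def2-SVP, in electronic energy, the D3(BJ) dispersion term lowers the barrier, counted from the separated molecules, by 4.1 kcal/mol.

That leaves the shift to the third level, where you see that going from B3LYP-D3(BJ)/def2-SVP to M06-2X/def2-TZVP//B3LYP-D3(BJ)/def2-SVP, in electronic energy in the gas phase, raises the barrier, counted from the separated molecules, by 4.2 kcal/mol.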